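Two bonds have to break in `C[N:9]1[C:3](=[O:6])[C:7](=O)[C:2](Cl)=[C:1]1C(F)(F)F>>C/[N:9]=[C:1](\C(F)(F)F)[C:2](Cl)=[C:7]=O.[C-:3]#[O+:6]`: N9-C3 and C3-C7. C3 leaves with O6 as `[C-]#[O+]`. In the atoms that stay behind, N9-C1 rises to a double bond, C7-C2 rises to a double bond, and C2-C1 drops to a single bond. The open chain that results is `C/N=C(/C(Cl)=C=O)C(F)(F)F`. As drawn, from left to right, this step is a loss of carbon monoxide from a pyrrole-2,3-dione to an imidoylketene.

How high is the saddle point of this step? Does one number describe it, or several? Throughout, unless something else is named, barriers are counted from the reactant at its lowest located minimum and given in electronic energy, in the gas phase, at ωB97M-V/def2-TZVP//B3LYP-D3(BJ)/def2-SVP. Counted in this way, the saddle point stands at a barrier of 48.1 kcal/mol at ωB97M-V/def2-TZVP//B3LYP-D3(BJ)/def2-SVP in the gas phase, in electronic energy, above the reactant at its lowest located minimum.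

What happens to that figure when vibrations enter the energy? Zero-point energy is the vibrational energy that a molecule keeps even in its lowest vibrational state. With this term included, the calculation has a barrier of 44.5 kcal/mol at ωB97M-V/def2-TZVP//B3LYP-D3(BJ)/def2-SVP in the gas phase, in electronic energy with zero-point energy, above the reactant at its lowest located minimum.

Where does enthalpy place the same saddle point? The answer is a barrier of 45.3 kcal/mol at ωB97M-V/def2-TZVP//B3LYP-D3(BJ)/def2-SVP in the gas phase, in enthalpy, above the reactant at its lowest located minimum.

And free energy? With every vibration treated as harmonic, the step faces a barrier of 42.9 kcal/mol at ωB97M-V/def2-TZVP//B3LYP-D3(BJ)/def2-SVP in the gas phase, in free energy (harmonic, 1 atm), above the reactant at its lowest located minimum. Once the low modes receive their own treatment, the figure for this step is a barrier of 43.5 kcal/mol at ωB97M-V/def2-TZVP//B3LYP-D3(BJ)/def2-SVP in the gas phase, in free energy (low modes after Grimme, 1 atm), above the reactant at its lowest located minimum.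

Does the standard state matter here? For the harmonic treatment, the new standard state gives a barrier of 42.9 kcal/mol at ωB97M-V/def2-TZVP//B3LYP-D3(BJ)/def2-SVP in the gas phase, in free energy (harmonic, 1 M), above the reactant at its lowest located minimum. For the treatment of the low modes, the corresponding result is a barrier of 43.5 kcal/mol at ωB97M-V/def2-TZVP//B3LYP-D3(BJ)/def2-SVP in the gas phase, in free energy (low modes after Grimme, 1 M), above the reactant at its lowest located minimum.

From where is the climb counted? The minimum at the reactant end of the path is a starting point of its own, and from there the calculation reports a barrier of 48.1 kcal/mol at ωB97M-V/def2-TZVP//B3LYP-D3(BJ)/def2-SVP in the gas phase, in electronic energy, above the minimum at the reactant end of the path.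

Where does the step lead, once the ring has opened and carbon monoxide has left?

The step ends with a reaction energy of 33.2 kcal/mol at ωB97M-V/def2-TZVP//B3LYP-D3(BJ)/def2-SVP in the gas phase, in electronic energy, between the minima at the two ends of the path. A second calculation gives a reaction energy of 41.9 kcal/mol at B3LYP-D3(BJ)/def2-SVP in the gas phase, in electronic energy, between the minima at the two ends of the path.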